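`c1nccc(-c2ccc(cc2)[S:8](=O)(=O)[C@H:6]2[CH2:2][CH2:3][C@@H:7]([CH2:5][CH2:4]2)[NH:1]c2ncc(cc2)C(F)(F)F)c1`

I begin with what moves: the carbon ring C6-C2-C3-C7-C5-C4.

`c1nccc(-c2ccc(cc2)[S:8](=O)(=O)[C@H:6]2[CH2:2][CH2:3][C@@H:7]([CH2:5][CH2:4]2)[NH:1]c2ncc(cc2)C(F)(F)F)c1`

I read the ring first. S8 hangs on C6. That sulfonyl group carries a benzene ring, and a pyridine ring sits on the benzene ring. N1 hangs on C7 and links to a second pyridine ring, which bears a trifluoromethyl group. C6 and C7 face each other across the ring. What happens here is a cyclohexane ring leaving its chair. S8 on C6 is equatorial and N1 on C7 is equatorial in the starting chair. I note one thing before the forecast. Behind structures and energies stands a neural network potential named OrbMol v2.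

The forecaster saw both large groups lying equatorial across the ring from each other, a trans pair with no axial substituent, and judged the starting chair about as relaxed as it could be. It reasoned that leaving this chair would cost close to the price of the parent ring, with the peak at a half-chair-like passage where ring atoms flatten and torsional strain is greatest. The sulfonyl group on C6 looked bulky, but the long carbon–sulfur bond seemed to soften its contacts, and the amino nitrogen on C7 looked small. It therefore thought the path would pass through the unsubstituted edge and add only a little to the parent barrier. In the twist-boat, it pictured both groups staying pseudo-equatorial, with no severe new clash. The trans pair could not meet as flagpoles, it decided, and so no internal hydrogen bond or aryl stacking would rescue the boat form. It placed the end state near the parent gap, perhaps a little lower from polar relaxation between the sulfone and amine dipoles.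

Now I open the calculation. The ring sets out as a chair and ends as a boat-like form. The total pucker of the ring moves from 0.58 Å through 0.58 Å at the top of the barrier to 0.73 Å. I turn to the energies. The scale is gas-phase electronic energy, from the starting minimum, unless noted. I read a barrier of 9.4 kcal/mol in electronic energy. One initial conformer underlies the barrier. I write down 9.9 kcal/mol as the free energy of activation at 298 K (low modes after Grimme). I also log a barrier of 3.9 kcal/mol in electronic energy for the way back. The step ends 5.5 kcal/mol above its start in electronic energy. In free energy at 298 K, end minus start is 6.0 kcal/mol. The potential was fitted to ωB97M-V/def2-TZVPD. I set the forecast beside these numbers. On the barrier in electronic energy the forecaster named 10.5 kcal/mol, which is 1.1 kcal/mol too high. The forecast of 5.5 kcal/mol for the end minus the start in electronic energy met the computed value. I stop at the boat-like form. The step stops short of the other chair, which was left out.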